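`CC(C)/[CH:1]=[S+:8]/[O-:6].Clc1ccc([C:4]#[CH:2])cc1`

Five atoms make up the ring in which the bonds change: C1, S8, O6, C2 and C4. What must be known, to begin with, is what is drawn on each side: `CC(C)/[CH:1]=[S+:8]/[O-:6].Clc1ccc([C:4]#[CH:2])cc1>>CC(C)[C@@H:1]1[S:8][O:6][CH:2]=[C:4]1c1ccc(Cl)cc1`. The step drawn here, read from left to right, is a 1,3-dipolar cycloaddition of a sulfine (a thiocarbonyl oxide) to an alkyne. Partner A is `CC(C)/[CH:1]=[S+:8]/[O-:6]`, which bears C1, O6 and S8, and partner B is `[CH:2]#[C:4]c1ccc(Cl)cc1`, which bears C2 and C4.

What can be read off the drawing? Two bonds form, C1-C4 and O6-C2. C1-S8 drops to a single bond, and C4-C2 drops to a double bond. S8-O6 is drawn single on both sides, yet S8 carries a formal positive charge and O6 a formal negative one in partner A, and both charges are gone in the product. C1 bears the isopropyl group and one hydrogen, C4 bears the chlorophenyl ring, and C2 bears only its hydrogen.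

How far apart are the atoms that must bond when the saddle point is reached? The optimised structure has C1-C4 at 2.38 Å and O6-C2 at 1.95 Å at the transition state. For comparison, the path ends with C1-C4 at 1.52 Å at the product end of the path and O6-C2 at 1.35 Å.

A distance alone is a weak measure of bonding, and a sceptic wants a second one. By bond order is meant the Wiberg bond order in the IAO basis, at B3LYP-D3(BJ)/def2-SVP. What do the new bonds show on that measure? C1-C4 stands at 27% of its change in bond order at the transition state, and O6-C2 stands at 35% of its change in bond order. And the bonds already present in the ring? The calculation has a bond order of 1.38 for C1-S8, a bond order of 2.41 for C4-C2 and a bond order of 1.10 for S8-O6.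

Where between the two ends does this point lie? The two forming bonds have made 31% of their change in bond order on average, and this is an early transition state. Is there any intermediate on the way? The path runs in one stage.

Only now does the height come in. Barriers are counted from the complex of the two partners; unless something else is named they are given in free energy (low modes after Grimme, 1 atm), in the gas phase, at ωB97X-D/def2-TZVP//B3LYP-D3(BJ)/def2-SVP. How high is the climb? The calculation gives a 30.1 kcal/mol barrier in free energy (low modes after Grimme, 1 atm) above the complex of the two partners at ωB97X-D/def2-TZVP//B3LYP-D3(BJ)/def2-SVP in the gas phase.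

What does it cost to bend each partner into shape, and what comes back once they interact? The electronic distortion energy of partner A at B3LYP-D3(BJ)/def2-SVP in the gas phase, 11.8 kcal/mol, is larger than that of partner B, 9.8 kcal/mol. Set against the interaction, the 11.8 kcal/mol of electronic energy to distort partner A, the 9.8 kcal/mol of electronic energy to distort partner B and the electronic interaction energy of -11.8 kcal/mol between them add up to the barrier of 9.8 kcal/mol in electronic energy above the separated molecules at B3LYP-D3(BJ)/def2-SVP in the gas phase.

Which pair of frontier orbitals stands closer in energy? The gap from the HOMO of partner B to the LUMO of partner A at B3LYP-D3(BJ)/def2-SVP, 4.6 eV, is smaller than the gap from the HOMO of partner A to the LUMO of partner B at B3LYP-D3(BJ)/def2-SVP, 5.3 eV.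

Where does the step end? The five-membered ring closes with a reaction energy in free energy (low modes after Grimme, 1 atm) between the minima at the two ends of the path at ωB97X-D/def2-TZVP//B3LYP-D3(BJ)/def2-SVP in the gas phase that comes to -39.8 kcal/mol.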